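How high is the barrier when this ring starts to move? We turn to the drawing. `O=C(NC[C:5]1(CCN(CC1)S(=O)(CCC)=O)[C@@H:8]1[C@@H:1]([CH2:7][CH2:3][CH2:2][CH2:4]1)[O:6]C(=O)C)c1c(cc(Cl)cc1)Cl` We see a piperidine whose nitrogen carries a propylsulfonyl group and whose ring carbon C5 is quaternary. C5 bears a methylene that leads through an amide to a dichlorophenyl ring, and it is also bonded to C8 of a cyclohexane. The moving part is that cyclohexane, C8-C4-C2-C3-C7-C1. O6 on C1 carries an acetyl group, C1 and C8 are neighbours, and C4, C2, C3 and C7 carry only hydrogens. The motion is a cyclohexane ring leaving its chair. We now fix where our numbers come from. The neural network potential OrbMol v2 provided the geometries and energies. Then we place the substituents on the board. C5 on C8 is equatorial and O6 on C1 is axial in the starting chair.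

The forecaster started from plain cyclohexane as a baseline and asked what the substituents changed. The starting chair did not look strain-free: O6 had syn-axial hydrogens, though oxygen was slim and paid little for them, and C5 sat gauche to O6 while its branches crowded the ring hydrogens on C8 and C4. Leaving the chair seemed to offer some relief, for the twist could open the C5-C8-C1-O6 torsion and place both groups in roomier positions, and the forecaster put the end point somewhat below the parent value. Near-eclipsing in the transition region counted against that, and pressing C5 and O6 together across the C8-C1 bond looked costly, so the forecaster had the path flatten mainly on the far side, around C2 and C3. The amide hydrogen might touch the acetate carbonyl in the chair, but that contact seemed likely to survive with some adjustment and to add only a small penalty. The forecaster therefore committed to a barrier slightly below the parent and a moderately reduced end point.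

Now we set that forecast beside the calculation. The potential was fitted to ωB97M-V in def2-TZVPD. We follow the ring from its start across the saddle point and on to the next minimum. Counting starts at the first minimum, in gas-phase electronic energy. The climb takes a 10.5 kcal/mol barrier. A single initial conformer stands behind the barrier. The guess for the barrier, 10.3 kcal/mol, was 0.2 kcal/mol too low. The step ends 5.1 kcal/mol above its start. The forecast of 4.3 kcal/mol for the end minus the start proved 0.8 kcal/mol too low. Our tally on the board also carries 5.4 kcal/mol for the reverse step. The two minima are a chair and a twist-boat. At the saddle point the ring's puckering amplitude comes to 0.59 Å; it is 0.59 Å in the chair and 0.79 Å in the twist-boat. A chair with an axial group need not be the lower of the ring's two chairs. The step ends before the opposite chair, which was not computed.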